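Let us stand at the reactant end of the path, where both partners are still whole and every bond is as drawn. We put the reaction on the board: `[CH2:8]=[NH+:9][CH2-:4].COC[C:7](C)=[CH2:2]>>COC[C@:7]1(C)[CH2:4][NH:9][CH2:8][CH2:2]1`. As drawn, from left to right, this step is a 1,3-dipolar cycloaddition of an azomethine ylide to an alkene.

Take the left partner. It is a chain of three heavy atoms, C8, N9 and C4. C8 is a methylene carbon joined to N9 by a double bond. N9 bears one hydrogen and the formal positive charge. C4 is a methylene carbon with the formal negative charge, joined to N9 by a single bond. Now the right partner. C2 is a terminal methylene carbon joined by a double bond to C7, and C7 also carries a methyl group and a methoxymethyl group.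

Next we read the structure on the far side of the arrow. Two bonds form, C8-C2 and C4-C7, and a ring of five atoms closes: C7, C4, N9, C8 and C2. The formal charges are gone, and N9 is a neutral nitrogen that keeps its hydrogen. C8-N9 drops to a single bond. C2-C7 drops to a single bond. C7 now has four carbon neighbours.

Two conventions go in the corner of the board. Here the level is B3LYP-D3(BJ)/def2-SVP in the gas phase, energies are told in electronic energy and a barrier is measured from the complex of the two partners, save where something else is named. The bond orders are of Wiberg's kind, in the IAO basis.

We put our eyes on C8-C2 and C4-C7 and start along the path: the point at 25% of the stretch of the path in which the bonds change has an electronic energy at B3LYP-D3(BJ)/def2-SVP in the gas phase of 2.7 kcal/mol above the complex of the two partners, with 2.62 Å for C8-C2 (bond order 0.16), 2.64 Å for C4-C7 (0.14).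

Where does the transition state lie? The transition state is reached at 36% of the stretch of the path in which the bonds change. This is an exo transition state, its reacting atoms in a ring of five.

How high does it stand? The calculation gives a barrier of 3.2 kcal/mol above the complex of the two partners, in electronic energy at B3LYP-D3(BJ)/def2-SVP in the gas phase. Beside that value we set a barrier of 4.6 kcal/mol above the complex of the two partners, in electronic energy at ωB97M-V/def2-TZVP//B3LYP-D3(BJ)/def2-SVP in the gas phase.

How far have the two forming bonds come at that saddle point? Early or late is judged here by the bond orders: on average the two forming bonds have come 23% of their way at the transition state (early under 40%, late over 60%), which makes it early; the place on the way, in per cent of the stretch, is a second measure.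

Do C8-C2 and C4-C7 change together, or one after the other? Along the path C8-C2 and C4-C7 change together. The path has a single stage.

We go on along the path and return to C8-C2 and C4-C7: the point at 98% of the stretch of the path in which the bonds change has an electronic energy at B3LYP-D3(BJ)/def2-SVP in the gas phase of 46.2 kcal/mol below the complex of the two partners, with 1.67 Å for C8-C2 (bond order 0.95), 1.76 Å for C4-C7 (0.88). At 98% of that stretch the path is not yet at its end: the energy there lies 12.3 kcal/mol above the minimum at the product end of the path. For the step as a whole, we write down a reaction energy of -58.5 kcal/mol between the minima at the two ends of the path, in electronic energy at B3LYP-D3(BJ)/def2-SVP in the gas phase. On the same geometries the more reliable ωB97M-V/def2-TZVP puts this step's reaction energy about 6 kcal/mol lower than B3LYP-D3(BJ)/def2-SVP does, which would make it about -64 kcal/mol.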